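`[H]/[O+]=[C-:3]\[C:1](=[C:8]=C)[CH:7]=C`

Start with the ring: C1, C7 and C8 are the three atoms among which the bonds change, and at the transition state they close a three-membered ring. Look at the reactant, `[H]/[O+]=[C-:3]\[C:1](=[C:8]=C)[CH:7]=C`. C1 carries three neighbours: the hydroxy-bearing carbon C3, the allene carbon C8, and the vinyl carbon C7. Now look at the product, `C=[C:8]([C:1]#[C:3]O)[CH:7]=C`. Where is the vinyl group? It sits on C8. So C8-C7 forms and C7-C1 breaks, a shift of the vinyl group from one carbon to its neighbour. In the drawing C3-C1 rises to a triple bond, C8-C1 drops to a single bond, and the bond from C3 to oxygen drops from double to single.

What do you want to know next? How close C7 has come to C8 at the saddle point, and how much hold C1 still has on it. In the optimised structure, C7-C1 at the transition state, 1.54 Å, is shorter than C8-C7, 1.87 Å. For comparison, the starting minimum has a C7-C1 distance of 1.48 Å at the reactant end of the path.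

Lengths are one measure; how far has each bond come in bond order? A word on definitions: the bond orders are of Wiberg's kind, in the IAO basis and the charges are IAO charges, at B3LYP-D3(BJ)/def2-SVP. By that measure C8-C7 has covered 41% of the way to its product bond order at the transition state, while C7-C1 has covered 23% of the way to its product bond order. In short, at the transition state, C8-C7 is further along than C7-C1. Where does that place the saddle point between the two ends? The calculation finds that the transition state is early.

Which motion carries the molecule over the top? The saddle point has a single imaginary frequency of 535i cm-1, and C8-C7 makes up 93% of the stretching of the two forming and breaking bonds in the imaginary mode.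

Now the energies, and you need the convention: what follows is electronic energy at ωB97M-V/def2-TZVP on geometries from B3LYP-D3(BJ)/def2-SVP in the gas phase wherever nothing else is named, with each barrier counted from the minimum at the reactant end of the path. How high is the climb? The computed answer is a barrier of 38.4 kcal/mol in electronic energy above the minimum at the reactant end of the path at ωB97M-V/def2-TZVP//B3LYP-D3(BJ)/def2-SVP in the gas phase. And where does the step end? It closes with a reaction energy in electronic energy between the minima at the two ends of the path at ωB97M-V/def2-TZVP//B3LYP-D3(BJ)/def2-SVP in the gas phase that comes to -32.5 kcal/mol.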